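Start with the groups on the reacting atoms in this step: `F[C:6](COC/[CH:4]=[CH:5]/[CH:8]=[CH2:2])=[CH2:7]>>F[C@@:6]12COC[C@@H:4]1[CH:5]=[CH:8][CH2:2][CH2:7]2`. C6 carries a fluorine and a methylene of the tether, while C7 is a bare methylene end. At the other end of the chain, C2 is a bare methylene end too, and C4 carries a hydrogen and the second methylene of the tether. Between C4 and C6 you can count three tether atoms: a methylene, an oxygen and a methylene. In the reactant, C5-C4 and C2-C8 are double bonds joined through C8-C5, and C7-C6 is a separate double bond. Two bonds form, C2-C7 and C4-C6. C5-C4, C2-C8 and C7-C6 each drop to a single bond, and C8-C5 rises to a double bond. The drawn product has a six-membered ring and a five-membered ring that contains the oxygen, and the two rings share one bond.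

As drawn, from left to right, this step is an intramolecular Diels-Alder reaction.

What would you expect from these structures alone? The forecaster reasoned that the fluorine on C6 would give only weak electronic activation. The forecaster thought the tether would help by keeping the reacting ends close, and it reasoned that so short a link would also carry some cost. It expected a barrier somewhat below that of an unactivated intermolecular case. The forecaster reasoned that C4-C6 would lag at the substituted carbon C6 and that C2-C7 between the two methylene ends would change ahead of it. The forecaster expected a central transition state, and the path should pass through a single stage.

Now follow the path. For the numbers that come, the level is B3LYP-D3(BJ)/def2-SVP in the gas phase, the energies are given in electronic energy and a barrier is counted from the minimum at the reactant end of the path, unless something else is named. By bond order is meant the Wiberg bond order in the IAO basis. Keep your eye on two pairs of atoms, C2 with C7 and C4 with C6. 2% of the way along the stretch of the path in which the bonds change, the electronic energy at B3LYP-D3(BJ)/def2-SVP in the gas phase lies 7.7 kcal/mol above the minimum at the reactant end of the path; C2-C7 measures 2.70 Å (bond order 0.06), C4-C6 measures 2.64 Å (0.05).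

Where does the transition state lie? The transition state is reached at 42% of the stretch of the path in which the bonds change. The blind forecast that the transition state would be central does not hold: early or late is judged here by the bond orders: on average the two forming bonds have come 34% of their way at the transition state (early under 40%, late over 60%), which makes it early; the place on the way, in per cent of the stretch, is a second measure.

How high is that saddle point? In the calculation the climb comes to a 21.5 kcal/mol barrier above the minimum at the reactant end of the path, in electronic energy at ωB97M-V/def2-TZVP//B3LYP-D3(BJ)/def2-SVP in the gas phase. Beside it stands a 17.1 kcal/mol barrier above the minimum at the reactant end of the path, in electronic energy at B3LYP-D3(BJ)/def2-SVP in the gas phase. The blind forecast of 26.0 kcal/mol for the barrier in electronic energy above the minimum at the reactant end of the path at B3LYP-D3(BJ)/def2-SVP in the gas phase was 8.9 kcal/mol too high.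

How far along the stretch does each forming bond make its change? C2-C7 has made half of its change by 49% of the stretch of the path in which the bonds change, and C4-C6 has made half of its change by 56% of that stretch. On their sequence, the blind forecast that C2-C7 would change before C4-C6 along the path has the numbers leaning in its favour: they put C2-C7 ahead, though not by enough on every measure for a firm call. The forecast that the path would run in one stage holds: the path has a single stage.

Look again at C2-C7 and C4-C6. 49% of the way along the stretch of the path in which the bonds change, the electronic energy at B3LYP-D3(BJ)/def2-SVP in the gas phase lies 16.3 kcal/mol above the minimum at the reactant end of the path; C2-C7 measures 2.12 Å (bond order 0.51), C4-C6 measures 2.24 Å (0.37).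

The point at 49% of that stretch is not the path's end: its energy stands 57.9 kcal/mol above the minimum at the product end of the path. The calculation gives a reaction energy of -41.6 kcal/mol between the minima at the two ends of the path, in electronic energy at B3LYP-D3(BJ)/def2-SVP in the gas phase.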